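`CC[C:7](=O)[O:2]/[C:4](C)=[N:1]/CC(C)C`

In the reactant, O2 links two carbons: C7, the carbonyl carbon of a propanoyl group, and C4, which carries a methyl group and stands double-bonded to N1, while N1 carries an isobutyl group. The reaction as drawn is `CC[C:7](=O)[O:2]/[C:4](C)=[N:1]/CC(C)C>>CC[C:7](=O)[N:1](CC(C)C)[C:4](C)=[O:2]`. The step drawn here, read from left to right, is a Mumm rearrangement. The reactant is a single open-chain molecule, and the product is an isomer of it, with the same atoms in a new bonding arrangement. Four atoms take part in the bond changes: N1, O2, C4 and C7. The propanoyl group is bonded to oxygen on the left of the arrow and to nitrogen on the right: N1-C7 forms as a new bond, and O2-C7 breaks. At C4, the bond C4-O2 rises to a double bond, and C4-N1 drops to a single bond. In the product, N1 bears three carbon groups: the propanoyl group through C7, an acetyl group through C4, and the isobutyl group. O2 is now the carbonyl oxygen of that acetyl group, bonded to C4 alone. Both barriers start from the reactant at its lowest located minimum; B3LYP-D3(BJ)/def2-SVP, gas phase, is the level of geometries, harmonic frequencies and energies alike; in this class one molecule passes through the saddle point. The energy that vibrations keep at absolute zero, the zero-point energy, differs between starting point and saddle point: that difference is added to the electronic barrier. This step's barrier goes from 18.1 kcal/mol in electronic energy to 17.2 kcal/mol with zero-point energy: by -0.9 kcal/mol. Among 155 steps of this class the correction runs from -1.1 kcal/mol to -0.6 kcal/mol in four cases of five, with -0.8 kcal/mol as its median; the step told here lies inside that range. The electronic barrier of a further step, lowered by 0.8 kcal/mol, estimates the barrier with zero-point energy; the margin, 0.3 kcal/mol, was enough for at least four in five counted steps. For this step the median correction gives 17.3 kcal/mol, the computed barrier 17.2 kcal/mol: a gap of 0.1 kcal/mol, inside the margin.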